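Read the drawn reaction `C/[N+:3]([CH2-:7])=[CH:5]\c1ccccc1.C[C:4]#[CH:6]>>C[N:3]1[CH2:7][C:4](C)=[CH:6][C@H:5]1c1ccccc1` from its reacting atoms outward. In `[CH2-:7]/[N+:3](C)=[CH:5]/c1ccccc1` the methylene end, C7, carries a formal negative charge and is bonded to N3, which carries a formal positive charge and a methyl group. N3 is double-bonded to C5, and C5 bears a phenyl group. The alkyne `[CH:6]#[C:4]C` has a methyl group on C4 and a hydrogen on C6. Two bonds form, C7-C4 and C5-C6, and a five-membered ring closes around N3 in `C[C:4]1=[CH:6][C@@H:5](c2ccccc2)[N:3](C)[CH2:7]1`. C5-N3 drops to a single bond, while C6-C4 is a triple bond as drawn and a double bond in the product.

The other member, `C/[N+:3]([CH2-:7])=[CH:5]\c1ccccc1.Cl[C:4]#[CH:6]>>C[N:3]1[CH2:7][C:4](Cl)=[CH:6][C@@H:5]1c1ccccc1`, has the alkyne `[CH:6]#[C:4]Cl`, with a chloro group on C4 where the first has its methyl group. The group that varies stands directly on C4, an atom that gains a bond, and next to C6, an atom that gains one as well. What does this exchange do to the barrier? What happens at the transition state, at the new bond on C4 and at the new bond on C6? And where does the step end?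

Here the level is ωB97M-V/def2-TZVP//B3LYP-D3(BJ)/def2-SVP in the gas phase, energies are told in electronic energy and a barrier is measured from the separated molecules, save where something else is named. The calculation finds that from the chloro member to the methyl member the barrier in electronic energy above the separated molecules at ωB97M-V/def2-TZVP//B3LYP-D3(BJ)/def2-SVP in the gas phase goes up by 2.5 kcal/mol, from -1.4 kcal/mol to 1.1 kcal/mol.

Now the two transition states, in each of which the reacting atoms form a ring of five atoms. To follow how far a bond has come, note that the bond orders are of Wiberg's kind, in the IAO basis, at B3LYP-D3(BJ)/def2-SVP. The new bond on the carbon that carries the group is C7-C4. How far has it come in each member? In the calculation, the share of its change in bond order that C7-C4 has made at the transition state of the chloro member, 17%, and that at the transition state of the methyl member, 21%, are about the same. The new bond at the other alkyne carbon is C5-C6, one atom on from the group. Here the share of its change in bond order that C5-C6 has made at the transition state of the methyl member, 20%, is larger than that at the transition state of the chloro member, 14%.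

Within each member, which of the two bonds has come further? C7-C4 and C5-C6 are about equally far along at the transition state of the methyl member, and C7-C4 and C5-C6 are about equally far along at the transition state of the chloro member. Across the pair of new bonds, the mean share of their change in bond order that the two forming bonds have made at the transition state of the chloro member, 15%, is smaller than that at the transition state of the methyl member, 21%, and the transition state is early in both members. As a measure of how evenly the bonds change, the synchronicity at the transition state of the chloro member, 0.90, is smaller than that at the transition state of the methyl member, 0.97.

Where does the step end? In the calculation, the reaction energy in electronic energy between the separate, relaxed molecules of the two sides at ωB97M-V/def2-TZVP//B3LYP-D3(BJ)/def2-SVP in the gas phase for the methyl member, -87.8 kcal/mol, is higher than that for the chloro member, -96.7 kcal/mol.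

For the geometries' own level, the barrier in electronic energy above the separated molecules at B3LYP-D3(BJ)/def2-SVP in the gas phase for the chloro member, -2.9 kcal/mol, is lower than that for the methyl member, -0.3 kcal/mol.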